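Student: How far along its path does the saddle point of this step lie, and does the step go with its class?

Tutor: Start at the reactant end of the path, before any bond has started to change, and read the structures slowly, atom by atom. The reaction as drawn is `CCOC(=O)[C:1](=[O:9])[CH2:2][Si:5](C)(C)C>>CCOC(=O)[C:1]([O:9][Si:5](C)(C)C)=[CH2:2]`. As drawn, from left to right, this step is a 1,3-shift of a silyl group from carbon to oxygen.

The molecule on the left is `CCOC(=O)[C:1](=[O:9])[CH2:2][Si:5](C)(C)C`, an ethyl ester with a ketone carbon, C1, right next to the ester carbon. C1 carries three things: the double bond to O9, the ester group, and C2. C2 is a methylene carbon with two hydrogens, and its remaining bond goes to Si5. Si5 bears three methyl groups, which makes the silyl group a trimethylsilyl group, and its fourth bond is the one to C2. O9 at this end of the path is bonded to C1 alone. Read along the chain and you meet Si5, C2, C1 and O9 in that order. C2 and O9 are both bonded to C1, so the silyl group moves between two atoms that share a neighbour.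

Now go across the arrow. The molecule on the right is `[CH2:2]=[C:1]([O:9][Si:5](C)(C)C)C(=O)OCC`, a silyl enol ether. Four bonds change in this step. Si5-O9 forms. Si5-C2 breaks. C2-C1 rises to a double bond. C1-O9 drops to a single bond. In the product, O9 links C1 to the trimethylsilyl group, and C2 has become a terminal methylene end that keeps its two hydrogens.

Look also at what stays in place on the reacting atoms. The ester group sits on C1 on both sides of the arrow, directly beside the atoms that change. The three methyl groups stay on Si5 and travel with it. C2 carries its two hydrogens on both sides, and no other group stands on it. The ethyl group stays on the ester oxygen, away from the reacting atoms.

At B3LYP-D3(BJ)/def2-SVP in the gas phase: electronic energies, counted from the minimum at the reactant end of the path; a bond's progress is the share made of its change in Wiberg bond order between the path's two ends. The barrier comes to 37.3 kcal/mol, the reaction energy to -11.9 kcal/mol. The saddle point has Si5-O9 at 2.04 Å (bond order 0.37) and Si5-C2 at 2.31 Å (bond order 0.35). At the saddle point the two forming and breaking bonds have come 53% of their way on the mean; its class, 56 steps computed alike, has a median of 54%, with eight of ten from 52% to 55%: this step lies at the lower edge of that span, within a point of its end. Of these steps the half with a reaction energy of -7.7 kcal/mol or under has its saddle points at a median of 54%, the other half at 54%: within a point of each other: in this class the two halves do not part; this step is of the more downhill half. Three classes computed alike, in the order of their median reaction energies, each with that median and with the median of how far the bonds have come at its saddle points: a 1,3-dipolar cycloaddition of a nitrile imine to an alkyne, 151 steps: -107.7 kcal/mol, 15%; this step's class, 56 steps: -7.7 kcal/mol, 54%; an electrocyclic ring opening of a cyclobutenone to a vinylketene, 697 steps: -1.1 kcal/mol, 59%. On a next step of this step's class allow for 2 points to either side of the class's median: eight of ten or more of its steps lie within that.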